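`c1ccc(-[c:5]2o[cH:8][cH:2][cH:6]2)cc1.N#C/[CH:4]=[CH:3]/Cl`

Six reacting atoms form the ring at the saddle point: C5, C6, C2, C8, C3 and C4, and the transition state is endo. I read the bonds off the structures. `c1ccc(-[c:5]2[cH:6][cH:2][cH:8]o2)cc1` carries the phenyl group on C5, and C8 is the other carbon bonded to the ring oxygen. `N#C/[CH:4]=[CH:3]/Cl` has the cyano group on C4 and the chlorine on C3. So C5-C4 forms and C8-C3 forms. C4-C3 drops to a single bond. C5-C6 and C2-C8 each drop to a single bond as well, and C6-C2 rises to a double bond. In `N#C[C@H:4]1[C@H:3](Cl)[C@H:8]2[CH:2]=[CH:6][C@:5]1(c1ccccc1)O2` the oxygen bridges C5 and C8.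

Now I fix the geometry. The saddle point and the minima on both sides were optimised at B3LYP-D3(BJ)/def2-SVP. Every other level here is a single point on those geometries. What is the barrier? What is the reaction energy? How far do both numbers differ from level to level?

I need energies now, and what follows is electronic energy at B3LYP-D3(BJ)/def2-SVP in the gas phase wherever nothing else is named, with each barrier counted from the separated molecules. The calculation gives a 15.3 kcal/mol barrier in electronic energy above the separated molecules at B3LYP-D3(BJ)/def2-SVP in the gas phase. For the reaction energy I write down a -6.1 kcal/mol reaction energy in electronic energy between the separate, relaxed molecules of the two sides at B3LYP-D3(BJ)/def2-SVP in the gas phase.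

I take the same functional with another basis set. This single point yields an 18.3 kcal/mol barrier in electronic energy above the separated molecules at B3LYP-D3(BJ)/def2-TZVP//B3LYP-D3(BJ)/def2-SVP in the gas phase. Beside it I set a -2.3 kcal/mol reaction energy in electronic energy between the separate, relaxed molecules of the two sides at B3LYP-D3(BJ)/def2-TZVP//B3LYP-D3(BJ)/def2-SVP in the gas phase. In electronic energy in the gas phase, the change from B3LYP-D3(BJ)/def2-SVP to B3LYP-D3(BJ)/def2-TZVP//B3LYP-D3(BJ)/def2-SVP raises the barrier, counted from the separated molecules, by 3.0 kcal/mol.

Now I take another functional on the original basis set. I note an 11.9 kcal/mol barrier in electronic energy above the separated molecules at PBE0-D3(BJ)/def2-SVP//B3LYP-D3(BJ)/def2-SVP in the gas phase. With it goes a -14.7 kcal/mol reaction energy in electronic energy between the separate, relaxed molecules of the two sides at PBE0-D3(BJ)/def2-SVP//B3LYP-D3(BJ)/def2-SVP in the gas phase. In electronic energy in the gas phase, the change from B3LYP-D3(BJ)/def2-SVP to PBE0-D3(BJ)/def2-SVP//B3LYP-D3(BJ)/def2-SVP lowers the barrier, counted from the separated molecules, by 3.4 kcal/mol.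

A third functional remains, with two basis sets. The saddle point now stands at a 15.7 kcal/mol barrier in electronic energy above the separated molecules at M06-2X/6-31G(d)//B3LYP-D3(BJ)/def2-SVP in the gas phase. I pair that with a -13.3 kcal/mol reaction energy in electronic energy between the separate, relaxed molecules of the two sides at M06-2X/6-31G(d)//B3LYP-D3(BJ)/def2-SVP in the gas phase. In electronic energy in the gas phase, the change from B3LYP-D3(BJ)/def2-SVP to M06-2X/6-31G(d)//B3LYP-D3(BJ)/def2-SVP moves the barrier, counted from the separated molecules, by 0.4 kcal/mol, which counts as about the same.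

One single point is left. I record a 16.0 kcal/mol barrier in electronic energy above the separated molecules at M06-2X/6-311+G(d,p)//B3LYP-D3(BJ)/def2-SVP in the gas phase. Its partner is a -12.5 kcal/mol reaction energy in electronic energy between the separate, relaxed molecules of the two sides at M06-2X/6-311+G(d,p)//B3LYP-D3(BJ)/def2-SVP in the gas phase. In electronic energy in the gas phase, the change from B3LYP-D3(BJ)/def2-SVP to M06-2X/6-311+G(d,p)//B3LYP-D3(BJ)/def2-SVP moves the barrier, counted from the separated molecules, by 0.7 kcal/mol, which counts as about the same.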